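Bonds in `C[C:5](C)=[C:7]=O.C1[CH:9]=[CH:6]1>>C[C:5]1(C)[C:7](=O)[C@@H:9]2C[C@H:6]12`: C5-C6 and C7-C9 form, none breaks, and C5-C7 and C9-C6 each drops to a single bond. The step drawn here, read from left to right, is a [2+2] cycloaddition of a ketene with an alkene to a cyclobutanone. On the left stand two molecules. The ketene `C[C:5](C)=[C:7]=O` is a chain of C5, C7 and oxygen joined by two double bonds, and C5 carries two methyl groups. The alkene `[CH:6]1=[CH:9]C1` is cyclopropene, a three-membered ring of C9, C6 and a methylene carbon, with the double bond between C9 and C6; each of these two carries one hydrogen. On the right stands one molecule, `C[C:5]1(C)[C:7](=O)[C@@H:9]2C[C@@H:6]21`, with a four-membered ring running through C5, C7, C9 and C6. C7 is the ring's ketone carbon. The methylene carbon is bonded to both C9 and C6, giving a three-membered ring that shares these two atoms with the four-membered ring. C5 has four carbon neighbours: two methyl carbons, C7 and C6. C9 and C6 are drawn as stereocentres. One set of geometries, optimised at B3LYP-D3(BJ)/def2-SVP, serves both levels; the energies are electronic, in the gas phase; by reaction energy is meant the difference between the separate, relaxed molecules of the two sides. This step's reaction energy is -54.0 kcal/mol at M06-2X/def2-TZVP and -57.4 kcal/mol at ωB97M-V/def2-TZVP: the reaction energy shifts by -3.4 kcal/mol. In this class, with 85 steps counted, the shift has its median at -2.9 kcal/mol; -3.6 kcal/mol to -2.5 kcal/mol holds eight of ten; this step, one of those counted, lies inside that span. For a further step in this class, take 2.9 kcal/mol off its reaction energy at M06-2X/def2-TZVP to estimate the one at ωB97M-V/def2-TZVP; 0.7 kcal/mol is the margin, that span's farthest reach from its median; the margin is on the shift between the two levels alone, not on how accurate either level is. Worked on this step, -54.0 kcal/mol less 2.9 kcal/mol makes -56.9 kcal/mol; the calculation at ωB97M-V/def2-TZVP has -57.4 kcal/mol, 0.5 kcal/mol away, inside the margin.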